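`C[C@H:3]1[C:5](=[O:4])[CH2:7][CH:8]=[C:9]1C(F)(F)F`

Two bonds have to break, C3-C5 and C7-C5, in the reaction `C[C@H:3]1[C:5](=[O:4])[CH2:7][CH:8]=[C:9]1C(F)(F)F>>C/[CH:3]=[C:9](\C(F)(F)F)[CH:8]=[CH2:7].[C-:5]#[O+:4]`. The step drawn here, read from left to right, is a cheletropic loss of carbon monoxide from a cyclic ketone to a diene. The left side holds one molecule, the ketone `C[C@H:3]1[C:5](=[O:4])[CH2:7][CH:8]=[C:9]1C(F)(F)F`, whose ring consists of five carbons. C5 is the carbonyl carbon, double-bonded to O4 and bonded in the ring to C3 and C7. C3 is a stereocentre as drawn; it carries a methyl group and one hydrogen and is also bonded to C9. C7 is a methylene carbon bonded to C8. C8 carries one hydrogen and is double-bonded to C9, which bears the trifluoromethyl group. The right side holds two molecules. One is the open-chain diene `[CH2:7]=[CH:8]/[C:9](=[CH:3]/C)C(F)(F)F`, in which C3-C9 rises to a double bond, C8-C7 rises to a double bond, and C9-C8 drops to a single bond. The stereocentre at C3 is gone on this side. The other is carbon monoxide, `[C-:5]#[O+:4]`, made up of C5 and O4: C5-O4 is drawn as a triple bond, with a formal negative charge on C5 and a formal positive charge on O4. No two atoms that were unbonded in the ketone are bonded on the product side. The comparison is of electronic energies in the gas phase; one set of geometries, optimised at B3LYP-D3(BJ)/def2-SVP, serves both levels; reaction energies are differences between the separate, relaxed molecules of the two sides. At B3LYP/def2-SVP this step's reaction energy is 28.4 kcal/mol; at B3LYP-D3(BJ)/def2-SVP it is 32.3 kcal/mol, a shift of +3.9 kcal/mol. In this class, with 454 steps counted, shifts run from +2.7 kcal/mol to +4.2 kcal/mol in eight cases of ten, with a median of +3.7 kcal/mol; among those counted, this step lies inside that span. On a further step of the class, the estimate of the reaction energy at B3LYP-D3(BJ)/def2-SVP is the value at B3LYP/def2-SVP plus 3.7 kcal/mol, usually to within 1.0 kcal/mol, as far as that span reaches from the median; the margin is on the shift between the two levels alone, not on how accurate either level is. On this step: 28.4 kcal/mol plus 3.7 kcal/mol gives 32.1 kcal/mol; the calculation at B3LYP-D3(BJ)/def2-SVP has 32.3 kcal/mol, a gap of 0.2 kcal/mol, inside the margin.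

How often such an estimate holds was counted on some computed cases of the class; for further cases it may hold less often.

With the geometries unchanged, a better level, ωB97M-V/def2-TZVP, gives this step a reaction energy of +27.6 kcal/mol.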